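What sits on the atoms that react in `C[c:5]1[n:3][n:1][n:8](-c2ccncc2)[n:2]1>>C[C:5]#[N+:2][N-:8]c1ccncc1.[N:3]#[N:1]`? The ring on the left has five atoms, one carbon and four nitrogens: it is a tetrazole. C5 is its one carbon and bears a methyl group. N8 bears a pyridine ring, joined through the carbon opposite the pyridine nitrogen. N1, N2 and N3 bear no substituent.

Which atoms are neighbours? Going round from C5, the ring runs through N3, N1, N8 and N2 and back to C5. N8, with its pyridine ring, therefore stands between N1 and N2. C5, with its methyl group, stands between N2 and N3. N1 and N3 are directly bonded to each other.

What leaves the ring? The right side of the reaction holds dinitrogen, and its two atoms are N3 and N1. For this pair to leave, two bonds break: C5-N3 and N8-N1. Both are ring bonds, one at each end of the pair.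

What remains? An open chain of three former ring atoms: C5, N2 and N8. N2 keeps both of its ring neighbours. The methyl group stays on C5, and the pyridine ring stays on N8. The drawn product has a formal positive charge on N2 and a formal negative charge on N8, which makes it a nitrile imine.

Which bonds change without breaking? Two of them do: C5-N2 ends as a drawn triple bond, and N1-N3 ends as the triple bond of dinitrogen. One molecule has become two.

How high is the barrier of this step?

Each number in a solvent rests on single points at the gas-phase geometries, in electronic energy at B3LYP-D3(BJ)/def2-SVP, and is set against the gas phase; the barrier is counted from the minimum at the reactant end of the path; up to 0.5 kcal/mol counts as about the same.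

For the loss of dinitrogen from the ring, the calculation gives a barrier of 37.4 kcal/mol in the gas phase.

The conductor-like model raises the barrier by 0.1 kcal/mol in acetonitrile and raises it by 0.2 kcal/mol in toluene: both count as about the same as in the gas phase.

SMD raises the barrier by 0.9 kcal/mol in acetonitrile and raises it by 0.9 kcal/mol in toluene.

Between the conductor-like model and SMD the barrier differs most for acetonitrile: by 0.8 kcal/mol, SMD's being the higher.

The charges are IAO charges.

The labelled atoms are C5 and the four ring nitrogens N1, N2, N3 and N8 of the drawn tetrazole; at them C5-N3 and N8-N1 break, and C5-N2 and N1-N3 change in bond order.

Signs aside, the labelled atoms bear 0.48 e less charge at the transition state than at the reactant end of the path.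

In every 100 steps computed alike whose labelled atoms bear over 0.10 e less charge, signs aside, at the transition state, acetonitrile in the conductor-like model lowers the barrier in 31, raises it in 33 and leaves it about the same in 36: this step belongs to the 36 with about the same barrier; in SMD acetonitrile raises this step's barrier.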